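`[H]/N=C/[NH:8][C:12](=O)[NH:5]C>>C[NH2+:5][C+:12]([O-])[N-:8][CH+][NH-]` is the first reaction and `C[C:1](C)=[CH:7]/[C:9](N)=[CH:3]\N>>C[C:1]1(C)[CH:7]=[C:9](N)[C@@H:3]1N` is the second reaction. Do the barrier of the hydrogen shift between the two nitrogen atoms of the urea and the barrier of the ring closure of the diamino diene to a cyclobutene lie near each other, in electronic energy and again in free energy?

The molecule of the first reaction, `[H]/N=C/[NH:8][C:12](=O)[NH:5]C`, is a urea. Its carbonyl carbon C12 holds the oxygen by a double bond and is joined to two nitrogen atoms, N5 and N8. N5 bears a methyl group and one hydrogen. N8 bears the hydrogen H8 and also a carbon with one hydrogen, and this carbon is doubly bonded to a terminal nitrogen with one hydrogen of its own. Counted off the drawing, the molecule has seven bonds to hydrogen: three in the methyl group, one on N5, one on N8, one on the imine carbon and one on the imine nitrogen.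

One hydrogen changes its place here. N8-H8 breaks, and N5-H8 forms. H8 leaves the nitrogen next to the imine carbon and arrives at the nitrogen that bears the methyl group. C12 is joined to N5 and to N8 on both sides of the arrow. H8, N8, C12 and N5 are the reacting atoms, and at the saddle point they form a ring of four atoms.

The product `C[NH2+:5][C+:12]([O-])[N-:8][CH+][NH-]` is drawn with formal charges. N5 now has two hydrogens, the methyl group and a positive charge. N8 has a negative charge and bears nothing but its two carbon neighbours. C12 is drawn positive with a negative oxygen singly bonded to it, and the former imine end is drawn as a positive carbon beside a negative nitrogen. The chain is still open, and every atom of the start is still in it.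

The molecule of the second reaction, `C[C:1](C)=[CH:7]/[C:9](N)=[CH:3]\N`, is a diene of four carbon atoms, C1, C7, C9 and C3. C1 bears two methyl groups and is doubly bonded to C7, which has one hydrogen. C7 is singly bonded to C9, which bears an amino group. C9 is doubly bonded to C3, which bears one hydrogen and another amino group. The drawing has twelve bonds to hydrogen: six in the two methyl groups, four in the two amino groups, one on C7 and one on C3.

The two ends of the diene join. C1-C3 forms. C1-C7 drops to a single bond, C9-C3 drops to a single bond, and C9-C7 rises to a double bond. The reacting atoms are all carbon, and at the saddle point they form a ring of four atoms.

The product `C[C:1]1(C)[CH:7]=[C:9](N)[C@@H:3]1N` is a cyclobutene. C1 keeps its two methyl groups, C9 keeps its amino group, and C3 keeps its hydrogen and its amino group and is drawn as a stereocentre. All twelve bonds to hydrogen of the start are there at the end, each on the atom where it began.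

Read side by side, the drawings have several things in common. Each starts from an open chain, each has four reacting atoms, and each keeps all its atoms in one molecule. They part in much else. One chain holds an oxygen and three nitrogen atoms and ends open, with formal charges; the other is a carbon chain with two amino groups on it and ends as a neutral ring. In one a hydrogen changes its place; in the other a carbon-carbon bond is new and the double bonds are redrawn. On the atoms that take part, one or more of the bonds that form or break in the first reaction end at a hydrogen atom, in the second reaction none does; both start from one molecule and end as one.

All barriers here stand at ωB97M-V/def2-TZVP on geometries from B3LYP-D3(BJ)/def2-SVP in the gas phase; each barrier is counted from the minimum at the reactant end of the path. Zero-point and thermal terms come from a frequency calculation at B3LYP-D3(BJ)/def2-SVP, at 298.15 K.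

The barrier of the first reaction, kind by kind, in kcal/mol: 49.9 (electronic energy), 46.9 (with zero-point energy), 46.6 (enthalpy), 47.3 (free energy, harmonic, 1 atm), 47.2 (free energy, low modes after Grimme, 1 M). From electronic energy to free energy, the second reaction's barrier in kcal/mol reads 49.0 (electronic energy), 47.3 (zero-point energy added), 46.9 (enthalpy), 48.0 (free energy, harmonic, 1 atm), 47.9 (free energy, low modes after Grimme, 1 M).

Moving the standard state from 1 atm to 1 M leaves both free-energy barriers as they are: in each reaction one species goes in and one saddle point comes out. The low modes' treatment after Grimme moves the first reaction's barrier by -0.1 and the second's by -0.1 kcal/mol in the last step, apart from the standard state.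

For the hydrogen shift in the urea and the ring closure of the diene, the two barriers lie within 1.0 kcal/mol of each other at both ends of the series, in electronic energy and in free energy (low modes after Grimme, 1 M).

With a hydrogen passing between two nitrogen atoms in one case and four carbon atoms closing a ring in the other, zero-point energy shifts the first reaction's barrier by -3.0 and the second reaction's by -1.7 kcal/mol; 1.3 kcal/mol lies between the two steps, and the lower one is the first reaction's. N8-H8 breaks and N5-H8 forms, and the first reaction has seven modes above 2,500 cm-1 in the reactant and six at the saddle point; the second has twelve and twelve; in both the first count equals the number of bonds to hydrogen atoms. Seven bonds to hydrogen stand in the urea and twelve in the diene, and of the two zero-point steps the modes above 2,500 cm-1 give -5.4 in the first reaction and -0.4 kcal/mol in the second, 5.0 kcal/mol apart, the lower in the first reaction; all other modes together give +2.4 in the first and -1.3 kcal/mol in the second. Across pairs in which one reaction moves a hydrogen and the other leaves its hydrogens in place, the zero-point step is the lower where a hydrogen is among the atoms whose bonds form or break, as in 79 of 100 pairs of this kind. The modes above 2,500 cm-1 are the stretches of the bonds to hydrogen; in the first reaction the hydrogen whose bond breaks has no such stretch at the saddle point, and that stretch's zero-point energy comes off the barrier.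

Set beside other shifts of a hydrogen from nitrogen to nitrogen, -3.0 kcal/mol is the first reaction's zero-point step; the 276 reactions from one molecule, where a hydrogen goes from nitrogen to nitrogen, have a median of -3.5, with the first tenth at -4.4 and the last at -2.5 kcal/mol: it lies between the two tenths. For the diene's closure to the cyclobutene, among the 2,894 reactions from one molecule with no hydrogen among the atoms whose bonds form or break, whose changing bonds close a ring of four, the zero-point step has a median of -1.9 and its first and last tenth at -3.3 and -0.8 kcal/mol: the second reaction's, -1.7 kcal/mol, lies between these two tenths.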